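How high is the barrier of the step drawn below, and how far does that number differ from level to level on one set of optimised structures?

The reaction as drawn is `CC/[C:2](=[N:6]\c1cccnc1)[N:4](C)[C:8](C)=O>>CC/[C:2]([N:6](c1cccnc1)[C:8](C)=O)=[N:4]\C`. On the left, C2 carries an ethyl group and stands between two nitrogens. N6 bears a pyridine ring and is double-bonded to C2, while N4 bears a methyl group and an acetyl group, whose carbonyl carbon is C8. On the right, C2 still carries its ethyl group and N4 bears only its methyl group besides C2. N6 now holds the pyridine ring and the acetyl group.

As drawn, from left to right, this step is a 1,3-shift of an acyl group between the two nitrogens of an amidine.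

Read bond by bond, the drawing demands this: C8-N6 forms and C8-N4 breaks. N4-C2 rises to a double bond, and C2-N6 drops to a single bond. The acetyl group stays intact, and its carbon C8 changes partner from one nitrogen to the other.

The saddle point and the minima on both sides were optimised at B3LYP-D3(BJ)/def2-SVP. The two other levels, M06-2X/6-31G(d) and M06-2X/def2-TZVP, are single points on those structures, and these two differ from each other in basis set. Two questions stay open. What barrier and what reaction energy does each level give? How large is the shift in the barrier against the level of the geometry, and in which direction does it go?

Unless the sentence names something else, read every energy as electronic energy at B3LYP-D3(BJ)/def2-SVP in the gas phase and every barrier as measured from the reactant at its lowest located minimum.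

The climb from `CC/C(=N\c1cccnc1)N(C)C(C)=O` to the saddle point comes out as a 30.0 kcal/mol barrier at B3LYP-D3(BJ)/def2-SVP in the gas phase, in electronic energy, above the reactant at its lowest located minimum. The step as a whole, ending at `CC/C(=N\C)N(C(C)=O)c1cccnc1`, has a 5.9 kcal/mol reaction energy at B3LYP-D3(BJ)/def2-SVP in the gas phase, in electronic energy, between the reactant and the product, each at its lowest located minimum.

Take the single points next, one basis set after the other. For the saddle point, the calculation now has a 33.5 kcal/mol barrier at M06-2X/6-31G(d)//B3LYP-D3(BJ)/def2-SVP in the gas phase, in electronic energy, above the reactant at its lowest located minimum. The end structures are separated by a 5.9 kcal/mol reaction energy at M06-2X/6-31G(d)//B3LYP-D3(BJ)/def2-SVP in the gas phase, in electronic energy, between the reactant and the product, each at its lowest located minimum. Set against the level of the geometry, in electronic energy in the gas phase, the change from B3LYP-D3(BJ)/def2-SVP to M06-2X/6-31G(d)//B3LYP-D3(BJ)/def2-SVP raises the barrier, counted from the reactant at its lowest located minimum, by 3.5 kcal/mol.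

The remaining single point brings the other basis set. Its saddle point stands at a 32.6 kcal/mol barrier at M06-2X/def2-TZVP//B3LYP-D3(BJ)/def2-SVP in the gas phase, in electronic energy, above the reactant at its lowest located minimum. For the end structures it yields a 5.6 kcal/mol reaction energy at M06-2X/def2-TZVP//B3LYP-D3(BJ)/def2-SVP in the gas phase, in electronic energy, between the reactant and the product, each at its lowest located minimum. Set against the level of the geometry once more, in electronic energy in the gas phase, the change from B3LYP-D3(BJ)/def2-SVP to M06-2X/def2-TZVP//B3LYP-D3(BJ)/def2-SVP raises the barrier, counted from the reactant at its lowest located minimum, by 2.6 kcal/mol.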